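Two bonds have to be made in `C/[CH:2]=[CH:6]\[CH:1]=[CH2:8].C/[N:9]=[CH:4]/c1cccnc1>>C[C@H:2]1[CH:6]=[CH:1][CH2:8][C@@H:4](c2cccnc2)[N:9]1C`: C8-C4 and C2-N9. As drawn, no pair of atoms comes apart; what we lose are double bonds. C4-N9 drops to a single bond. C8-C1 drops to a single bond, and C6-C2 drops to a single bond. C1-C6 rises to a double bond. Let us walk round the drawing. C8 is the methylene end of the diene, and C2 at the other end carries a methyl group. C4 carries the pyridine ring, and N9 carries a methyl group. The ring of the product runs C2, C6, C1, C8, C4, N9, so it has six atoms. As drawn, from left to right, this step is a hetero-Diels-Alder reaction of a diene with a heterodienophile. At the saddle point the reacting atoms form a ring of six atoms, and the transition state is exo.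

Now we want a height for this climb. How high is the barrier at the level where the structures were found? How far does the number differ on those same structures at other levels? The level is B3LYP-D3(BJ)/def2-SVP in the gas phase, the energies are given in electronic energy and a barrier is counted from the separated molecules, unless something else is named. The saddle point and the minima on both sides are optimised at that very level, and every other level we take up is a single point on those geometries.

The calculation gives a barrier of 22.6 kcal/mol at B3LYP-D3(BJ)/def2-SVP in the gas phase, in electronic energy, above the separated molecules. For the step as a whole, we write down a reaction energy of -28.9 kcal/mol at B3LYP-D3(BJ)/def2-SVP in the gas phase, in electronic energy, between the separate, relaxed molecules of the two sides.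

We begin by changing the basis set. On the same structures we now have a barrier of 23.1 kcal/mol at B3LYP-D3(BJ)/6-31G(d)//B3LYP-D3(BJ)/def2-SVP in the gas phase, in electronic energy, above the separated molecules. Beside it on the board goes a reaction energy of -27.9 kcal/mol at B3LYP-D3(BJ)/6-31G(d)//B3LYP-D3(BJ)/def2-SVP in the gas phase, in electronic energy, between the separate, relaxed molecules of the two sides. In electronic energy in the gas phase, the change from B3LYP-D3(BJ)/def2-SVP to B3LYP-D3(BJ)/6-31G(d)//B3LYP-D3(BJ)/def2-SVP moves the barrier, counted from the separated molecules, by 0.5 kcal/mol: the two values count as about the same.

Now we hold that basis set and change the functional. The board takes a barrier of 25.4 kcal/mol at M06-2X/6-31G(d)//B3LYP-D3(BJ)/def2-SVP in the gas phase, in electronic energy, above the separated molecules. The step as a whole stands at a reaction energy of -34.8 kcal/mol at M06-2X/6-31G(d)//B3LYP-D3(BJ)/def2-SVP in the gas phase, in electronic energy, between the separate, relaxed molecules of the two sides. In electronic energy in the gas phase, the change from B3LYP-D3(BJ)/def2-SVP to M06-2X/6-31G(d)//B3LYP-D3(BJ)/def2-SVP raises the barrier, counted from the separated molecules, by 2.8 kcal/mol.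

We return to the basis set of the geometry's own level and change the functional once more. Here the computed value is a barrier of 26.0 kcal/mol at ωB97X-D/def2-SVP//B3LYP-D3(BJ)/def2-SVP in the gas phase, in electronic energy, above the separated molecules. Next to it we note a reaction energy of -37.0 kcal/mol at ωB97X-D/def2-SVP//B3LYP-D3(BJ)/def2-SVP in the gas phase, in electronic energy, between the separate, relaxed molecules of the two sides. In electronic energy in the gas phase, the change from B3LYP-D3(BJ)/def2-SVP to ωB97X-D/def2-SVP//B3LYP-D3(BJ)/def2-SVP raises the barrier, counted from the separated molecules, by 3.4 kcal/mol.

One level remains, with a functional and a basis set of its own. On these structures it comes to a barrier of 29.3 kcal/mol at ωB97M-V/def2-TZVP//B3LYP-D3(BJ)/def2-SVP in the gas phase, in electronic energy, above the separated molecules. For the whole step we write a reaction energy of -31.6 kcal/mol at ωB97M-V/def2-TZVP//B3LYP-D3(BJ)/def2-SVP in the gas phase, in electronic energy, between the separate, relaxed molecules of the two sides. In electronic energy in the gas phase, the change from B3LYP-D3(BJ)/def2-SVP to ωB97M-V/def2-TZVP//B3LYP-D3(BJ)/def2-SVP raises the barrier, counted from the separated molecules, by 6.7 kcal/mol.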